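The case under discussion is `C1N(CCC2(CO[C@H](O2)[C:4]#[CH:6])C1)C.c1(ccc(cc1)C[N:9]=[N+:8]=[N-:3])F>>C1CC2(O[C@@H](OC2)[c:4]2[cH:6][n:9]([n:8][n:3]2)Cc2ccc(F)cc2)CCN1C`. C6 is the terminal alkyne carbon and bears one hydrogen. Its neighbour C4 is bonded to a ring carbon that carries one hydrogen and two oxygen atoms. That ring carbon belongs to a five-membered ring with two oxygens, and this ring shares a spiro carbon with a six-membered ring whose nitrogen bears a methyl group. On the other reactant, N9 carries the methylene group of the fluorobenzyl unit, N8 is the central azide nitrogen with a formal positive charge, and N3 is the terminal nitrogen with a formal negative charge. The benzene ring has its fluorine para to the methylene group.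

The drawing shows a cycloaddition of an azide to a terminal alkyne that gives the 1,4-triazole.

Two bonds form, C6-N9 and C4-N3. In the product, C4, C6, N9, N8 and N3 make up the triazole ring, with the hydrogen on C6, the fluorobenzyl group on N9 and the oxygen-bearing ring on C4. The structures raise several questions. How long are the two forming bonds at the transition state, and does one stand closer to its final length than the other? In the calculation, C6-N9 at the saddle, 2.13 Å, and C4-N3, 2.13 Å, are about the same. Beside these lengths stand C6-N9 at 1.35 Å at the path's end and C4-N3 at 1.36 Å at the path's end.

Lengths alone leave the electronic side of the picture open. Bond orders (Wiberg) and charges are from GFN2-xTB. What bonding has appeared between the two reactants at the transition state? The new links have a C6-N9 bond order of 0.26 in the transition state and a C4-N3 bond order of 0.27. And what of the bonds inside each reactant? The alkyne unit shows a C6-C4 bond order of 2.59 in the transition state. The azide chain shows an N9-N8 bond order of 1.46 and an N8-N3 bond order of 2.09.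

What remains is the energy: how high does the barrier lie, and where does the step finish?

OrbMol v2 (a neural network potential) yielded the coordinates and energies. The potential was fitted to ωB97M-V/def2-TZVPD. Energies and geometries both include a correction from a small network taught on related steps at the potential's target DFT level. Gas-phase electronic energy is meant, counted from the separated molecules. The computation shows an activation barrier of 18.7 kcal/mol. For the step as a whole, the computed balance is an energy change of -76.0 kcal/mol between the isolated, relaxed molecules of both sides. The path began from a single starting conformer.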